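Start with what the drawing shows. The ring `C[C:1]1=[N+:4]([O-:7])CCC1` has five atoms, with a methyl group on C1 and the oxygen O7 on the ring nitrogen N4. Its partner is either `C/[CH:9]=[CH:2]/C(F)(F)F`, with a trifluoromethyl group on C2, or `CO/[CH:2]=[CH:9]/C`, with a methoxy group on C2. In both partners C9 carries a methyl group. Two bonds form, C1-C2 and O7-C9, and the drawn products are `C[C@@H:9]1[O:7][N:4]2CCC[C@@:1]2(C)[C@H:2]1C(F)(F)F` and `CO[C@H:2]1[C@H:9](C)[O:7][N:4]2CCC[C@@:1]12C`. The one group that varies sits on C2, an atom that gains a bond.

The forecaster reasoned that the trifluoromethyl group would lower the empty orbital of the alkene and concentrate it on C9. It reasoned that O7, the more nucleophilic end, would then bond to that carbon. That pairing should give a strong interaction and a comparatively low barrier. For the methoxy member the forecaster reasoned that the group would raise the filled orbital and put the largest coefficient on C9. The forecaster judged the drawn pairing to run against the polarization of this alkene. That should push its barrier up. The forecaster expected the trifluoromethyl member to have the lower barrier, and it guessed a size for the gap.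

Unless something else is named, an energy here is an electronic energy at ωB97M-V/def2-TZVP on geometries from B3LYP-D3(BJ)/def2-SVP in the gas phase and a barrier is counted from the separated molecules. The blind forecast that the trifluoromethyl member would have the lower barrier holds: the barrier in electronic energy above the separated molecules at ωB97M-V/def2-TZVP//B3LYP-D3(BJ)/def2-SVP in the gas phase for the methoxy member, 17.0 kcal/mol, is higher than that for the trifluoromethyl member, 9.9 kcal/mol. As to the size, the blind forecast of 3.0 kcal/mol for the gap by which the trifluoromethyl member would lie below the other, both barriers taken in electronic energy above the separated molecules at ωB97M-V/def2-TZVP//B3LYP-D3(BJ)/def2-SVP in the gas phase, came out 4.1 kcal/mol too small. Stated from one member to the other, the barrier in electronic energy above the separated molecules at ωB97M-V/def2-TZVP//B3LYP-D3(BJ)/def2-SVP in the gas phase of the trifluoromethyl member lies 7.1 kcal/mol below that of the methoxy member.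

Now to the two transition states. The charges are IAO charges and the bond orders are of Wiberg's kind, in the IAO basis, at B3LYP-D3(BJ)/def2-SVP. On the place along the path, the transition state is central in both members. The changed group sits on C2, and that atom comes up now. At that carbon, the charge on C2 at the transition state of the methoxy member, -0.01 e, is more positive than that at the transition state of the trifluoromethyl member, -0.29 e. The oxygen on N4 shows -0.43 e on O7 at the transition state of the methoxy member and -0.41 e on O7 at the transition state of the trifluoromethyl member. How evenly do the two new bonds grow? The synchronicity at the transition state of the trifluoromethyl member, 0.90, is smaller than that at the transition state of the methoxy member, 0.96. The two members are about the same in the mean share of their change in bond order that the two forming bonds have made and the charge on C1, all at the transition state. At the end of the step, the reaction energy in electronic energy between the separate, relaxed molecules of the two sides at ωB97M-V/def2-TZVP//B3LYP-D3(BJ)/def2-SVP in the gas phase for the trifluoromethyl member, -30.9 kcal/mol, is lower than that for the methoxy member, -28.4 kcal/mol. Back at the start of the step, with the geometry's own energies, the barrier in electronic energy above the separated molecules at B3LYP-D3(BJ)/def2-SVP in the gas phase for the methoxy member, 12.3 kcal/mol, is higher than that for the trifluoromethyl member, 4.5 kcal/mol. That leaves the other alkene carbon, where the charge on C9 at the transition state of the methoxy member, -0.08 e, is more negative than that at the transition state of the trifluoromethyl member, -0.01 e.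

Does the charge on C9 at the transition state go along with the barrier here?

In this pair the lower barrier in electronic energy above the separated molecules at ωB97M-V/def2-TZVP//B3LYP-D3(BJ)/def2-SVP in the gas phase goes with the less negative charge on C9 at the transition state.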